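How high is the barrier for each of these molecules? Before any energy, read the drawings, and begin with the bond that carries the motion. The step, each time, is the passage of two joined aromatic rings through a common plane. In every drawing that bond is a single link between two ring atoms, and the atoms on either side of it carry the groups worth reading. Both energies and geometries were computed with OrbMol v2 (a neural network potential). Now to the structures themselves.

Case A is `[c:6]1(sc([cH:1][c:2]1-[c:5]1[c:4](ccc[cH:8]1)[O:7]CCCC)-c1ccccc1)C(=O)O`. A thiophene ring holds a carboxylic acid and a phenyl group, and C5-C2 ties it to a benzene ring with a butoxy chain. Next to the axis of case A, C6 bears an acyl carbon, C1 bears a hydrogen, C4 bears an ether oxygen and C8 bears a hydrogen. In the flat form of case A C4 lines up with C1, and C8 with C6. O7-C4 of case A turns as well on the way. The twist of one ring against the other of case A reads 5° at the saddle point, against about 60° in the first minimum and about 65° in the second minimum. On the edge where C4 of case A faces C1, the closest contact at the saddle point is O7···H1 at 2.01 Å.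

Case B is `c1c([cH:13][c:16]([c:14](c1)Oc1ccc(S(=O)(Nc2ncns2)=O)cc1C#N)-[c:15]1[cH:9]on[c:12]1[CH3:11])Cl`. Its isoxazole ring meets a benzene ring at C15-C16; that benzene ring also holds a chlorine atom, and its ether link leads to another benzene ring with a cyano group and a sulfonamide ending in a thiadiazole. Next to the axis of case B, C14 bears an ether oxygen, C13 bears a hydrogen, C12 bears a methyl group and C9 bears a hydrogen. Going through the plane brings C12 of case B past C13 and C9 past C14. At the saddle point the angle between the two ring planes of case B comes to 3°; it is about 45° in the first minimum and about 45° in the second minimum. Where C12 of case B passes C13, the nearest approach is H11···H13 at 2.13 Å.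

Case C is `n1n[cH:17][c:23]([c:24]([CH3:22])c1)-[c:19]1[c:18](Oc2c(cc(cc2)S(=O)(=O)Nc2sncn2)C#N)ccc(Cl)[cH:21]1`. It keeps that chlorinated benzene ring and the whole ether arm, and a pyridazine ring takes the place of the isoxazole at C23-C19. Around C23-C19 of case C, C17 bears a hydrogen, C24 bears a methyl group, C21 bears a hydrogen and C18 bears an ether oxygen. At the transition state C24 of case C faces C21 and C17 faces C18. At the saddle point the angle between the two ring planes of case C comes to 8°; it is about 75° in the first minimum and about 60° in the second minimum. Where C24 of case C passes C21, H22···H21 closes to 1.95 Å at the saddle.

How, then, do the barriers rank? Numbers mean gas-phase electronic energy, measured from the starting minimum. The calculation shows a 10.0 kcal/mol barrier for case A. One starting conformer of each molecule was followed. Alongside it stand a saddle point 2.5 kcal/mol above the start for case B and a climb of 18.6 kcal/mol to the saddle point for case C. The end minus the start of case A comes to 0.1 kcal/mol, and the two count as level. One transition state was located per molecule, and others may exist. The second minimum of case B sits 1.2 kcal/mol above the first. The potential mimics ωB97M-V/def2-TZVPD. The step of case C ends 3.3 kcal/mol above its start. These molecules differ in more than the groups next to the axis. Set the values in a line and read them off. Ranked by rising barrier: case B, case A, case C.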